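`C/[CH:7]=[CH:9]\[CH:2]=[CH2:8].O=[N+]([O-])[CH:6]=[CH2:1]`

Six atoms carry everything that happens here: C8, C2, C9 and C7 of the diene `C=C/C=C\C`, and C6 and C1 of the nitroalkene `C=C[N+](=O)[O-]`. In the labelled form the step is `C/[CH:7]=[CH:9]\[CH:2]=[CH2:8].O=[N+]([O-])[CH:6]=[CH2:1]>>C[C@H:7]1[CH:9]=[CH:2][CH2:8][C@H:6]([N+](=O)[O-])[CH2:1]1`. C8-C6 forms and C7-C1 forms, and with these two new bonds the six atoms become the ring of the product `C[C@H:7]1[CH:9]=[CH:2][CH2:8][C@H:6]([N+](=O)[O-])[CH2:1]1`. C2-C9 rises to a double bond. C8-C2 drops to a single bond, C9-C7 drops to a single bond, and C6-C1 drops to a single bond. The methyl group stands on C7 and the nitro group on C6; the transition state is a ring of six atoms, endo.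

How high is the barrier? A sceptic asks back: in which kind of energy, and counted from where? A convention has to be fixed before any number can be read: the level is ωB97M-V/def2-TZVP//B3LYP-D3(BJ)/def2-SVP in the gas phase and the energies are given in electronic energy, unless something else is named; a barrier is counted from the separated molecules. Under that convention the saddle point stands at a 20.4 kcal/mol barrier in electronic energy above the separated molecules at ωB97M-V/def2-TZVP//B3LYP-D3(BJ)/def2-SVP in the gas phase.

What does the zero-point energy do to this? In the calculation, going from electronic energy to electronic energy with zero-point energy at B3LYP-D3(BJ)/def2-SVP in the gas phase raises the barrier, counted from the separated molecules, by 2.2 kcal/mol. And the enthalpy? Here the computed answer is a 21.6 kcal/mol barrier in enthalpy above the separated molecules at ωB97M-V/def2-TZVP//B3LYP-D3(BJ)/def2-SVP in the gas phase. What becomes of the number as a free energy? The harmonic treatment yields a 35.9 kcal/mol barrier in free energy (harmonic, 1 atm) above the separated molecules at ωB97M-V/def2-TZVP//B3LYP-D3(BJ)/def2-SVP in the gas phase. Does the handling of the low modes matter? With them treated after Grimme one obtains a 36.3 kcal/mol barrier in free energy (low modes after Grimme, 1 atm) above the separated molecules at ωB97M-V/def2-TZVP//B3LYP-D3(BJ)/def2-SVP in the gas phase.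

A free energy also needs a standard state. For dissolved species the standard state is a concentration of one mole per litre, whereas for a gas it is a pressure of one atmosphere. With that change of reference the same saddle point shows a 34.4 kcal/mol barrier in free energy (low modes after Grimme, 1 M) above the separated molecules at ωB97M-V/def2-TZVP//B3LYP-D3(BJ)/def2-SVP in the gas phase.

Now the other question: from where is the count taken? The two partners can meet in a complex ahead of the saddle point, and that complex is a starting point of its own. Counted from there, the calculation finds a 21.9 kcal/mol barrier in electronic energy above the complex of the two partners at ωB97M-V/def2-TZVP//B3LYP-D3(BJ)/def2-SVP in the gas phase. The free energy from the same starting point comes out as a 25.2 kcal/mol barrier in free energy (low modes after Grimme, 1 M) above the complex of the two partners at ωB97M-V/def2-TZVP//B3LYP-D3(BJ)/def2-SVP in the gas phase. How far apart do the two zeros lie at the level of the geometry itself? There, counted from the complex of the two partners the barrier in electronic energy at B3LYP-D3(BJ)/def2-SVP in the gas phase is 2.9 kcal/mol higher than counted from the separated molecules. One caution: in a basis of this size each partner borrows the other's basis functions once the two are close, which lowers the complex and the transition state by a few kcal/mol against the separated molecules (basis-set superposition).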